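Let us begin with the ring of atoms in which the bonds change, and put the step on the board so that we can find them: `[H]/N=[C:1]([O:2]C)/[C:5](C)=[C:6](\C)N>>C[O:2][C:6](C)(N)[C:5](C)=[C:1]=N`. At the saddle point C1, C5, C6 and O2 form a ring of four atoms.

Now we read the two sides. On the left, C1 carries the methoxy oxygen O2 and a doubly bonded nitrogen with its hydrogen, and a single bond joins C1 to C5. C5 has a methyl group and a double bond to C6, and C6 holds a methyl group and an amino group. On the right, O2 is bonded to C6, which now has four single bonds, and C1 stands between C5 and the nitrogen with a double bond to each. So the methoxy group has moved from C1 to C6. C6-O2 forms and C1-O2 breaks. C5-C6 drops to a single bond, and C1-C5 rises to a double bond.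

The saddle point and the minima on both sides were optimised at B3LYP-D3(BJ)/def2-SVP. Every other level here is a single point on those structures. We take B3LYP/def2-SVP, then M06-2X/def2-TZVP, then ωB97M-V/def2-TZVP. The first of these shares its basis set with the level of the optimisation, and the other two share a basis set with each other.

So what is open? How high does this saddle point stand above the reactant minimum, and how far apart do the numbers lie from level to level? What separates the two ends of the path?

Unless something else is named, an energy here is an electronic energy at B3LYP-D3(BJ)/def2-SVP in the gas phase, and a barrier is counted from the minimum at the reactant end of the path. For the optimised structures themselves, the calculation gives a barrier of 51.2 kcal/mol in electronic energy above the minimum at the reactant end of the path at B3LYP-D3(BJ)/def2-SVP in the gas phase. The first single point brings a barrier of 51.1 kcal/mol in electronic energy above the minimum at the reactant end of the path at B3LYP/def2-SVP//B3LYP-D3(BJ)/def2-SVP in the gas phase. For the four-atom ring, the next single point yields a barrier of 56.5 kcal/mol in electronic energy above the minimum at the reactant end of the path at M06-2X/def2-TZVP//B3LYP-D3(BJ)/def2-SVP in the gas phase. The remaining one delivers a barrier of 53.0 kcal/mol in electronic energy above the minimum at the reactant end of the path at ωB97M-V/def2-TZVP//B3LYP-D3(BJ)/def2-SVP in the gas phase.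

Now the two ends of the path, with the methoxy group on C1 at one end and on C6 at the other. The optimised minima come with a 19.7 kcal/mol reaction energy in electronic energy between the minima at the two ends of the path at B3LYP-D3(BJ)/def2-SVP in the gas phase. The first single point on that pair yields a 19.7 kcal/mol reaction energy in electronic energy between the minima at the two ends of the path at B3LYP/def2-SVP//B3LYP-D3(BJ)/def2-SVP in the gas phase. Next on the board we write a 16.8 kcal/mol reaction energy in electronic energy between the minima at the two ends of the path at M06-2X/def2-TZVP//B3LYP-D3(BJ)/def2-SVP in the gas phase. The remaining entry is a 16.8 kcal/mol reaction energy in electronic energy between the minima at the two ends of the path at ωB97M-V/def2-TZVP//B3LYP-D3(BJ)/def2-SVP in the gas phase.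

What remains is the distance of each single-point barrier from the barrier of the optimised structures, and we keep the same sequence. Set against B3LYP-D3(BJ)/def2-SVP, B3LYP/def2-SVP//B3LYP-D3(BJ)/def2-SVP moves the barrier, counted from the minimum at the reactant end of the path, by 0.1 kcal/mol, which counts as about the same, both in electronic energy in the gas phase. Next in line, set against B3LYP-D3(BJ)/def2-SVP, M06-2X/def2-TZVP//B3LYP-D3(BJ)/def2-SVP raises the barrier, counted from the minimum at the reactant end of the path, by 5.3 kcal/mol, both in electronic energy in the gas phase. Last on the board, set against B3LYP-D3(BJ)/def2-SVP, ωB97M-V/def2-TZVP//B3LYP-D3(BJ)/def2-SVP raises the barrier, counted from the minimum at the reactant end of the path, by 1.8 kcal/mol, both in electronic energy in the gas phase.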